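`C=CC[N+:7](=[CH2:8])[O-:5].C/[CH:6]=[CH:3]/CO`

Two bonds to make, C8-C3 and O5-C6, in this reaction: `C=CC[N+:7](=[CH2:8])[O-:5].C/[CH:6]=[CH:3]/CO>>C=CC[N:7]1[CH2:8][C@@H:3](CO)[C@H:6](C)[O:5]1`. The step drawn here, read from left to right, is a 1,3-dipolar cycloaddition of a nitrone to an alkene.

Left-hand partner, the nitrone: N7 carries a formal plus charge and has three neighbours. These are O5 with its formal minus charge, the methylene end C8 through a double bond, and an allyl group through a single bond. The atoms of the dipole run C8, N7, O5, and its two ends, C8 and O5, are the atoms that get new partners.

Right-hand partner: an open-chain alcohol with its double bond C3-C6 drawn trans. C3 carries a hydroxymethyl group and one hydrogen. C6 carries a methyl group and one hydrogen.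

The pairing as drawn puts the methylene end C8 on C3, the hydroxymethyl carbon, and O5 on C6, the methyl carbon. C8-N7 drops to a single bond. C3-C6 drops to a single bond.

New in the product is a five-membered ring of N7, C8, C3, C6 and O5. It carries no formal charges, and C3 and C6 are now stereocentres, each drawn with a defined configuration.

In this class two molecules meet at the saddle point; its barriers here are measured from the separated molecules, at B3LYP-D3(BJ)/def2-SVP, on that level's own geometries and harmonic frequencies, each gas ideal at 1 atm, 298.15 K. This step's numbers are for its endo transition state. Zero-point energy, thermal enthalpy and entropy all change on the way up; the first two changes, and minus the temperature times the third, make the electronic barrier a free energy of activation. In free energy the barrier of this step reads 22.4 kcal/mol, in electronic energy 8.0 kcal/mol: they differ by the correction, +14.4 kcal/mol. At the saddle point the two partners travel and tumble as one body; the free motion that is lost shows in the entropy term, +13.6 kcal/mol by itself. 318 steps of the class are counted: their median correction is +14.6 kcal/mol, and four of five run from +13.6 kcal/mol to +15.5 kcal/mol; this step's correction lies inside that range. A margin of 1.0 kcal/mol around the electronic barrier plus 14.6 kcal/mol took in at least four in five of these steps: keep it for a further step. This step's own sum, 22.6 kcal/mol, misses the computed 22.4 kcal/mol by 0.2 kcal/mol: inside the margin.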